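`FC(F)(F)c1cccc(/[C:2]([CH3:3])=[CH:6]/[CH:1]=[O:7])c1`

The methyl carbon C3 sits on C2, and C2 also bears a phenyl ring with a trifluoromethyl group meta to the point of attachment, so C2 has no hydrogen of its own. C2 is joined by a double bond to C6, a carbon with one hydrogen. C6 is joined to C1, the aldehyde carbon, which has one hydrogen and a double bond to O7. C3 and C1 stand cis across the C2-C6 double bond as drawn, and H3 is one of the three hydrogens on C3.

Drawn with its labels, the step is `FC(F)(F)c1cccc(/[C:2]([CH3:3])=[CH:6]/[CH:1]=[O:7])c1>>FC(F)(F)c1cccc([C:2](=[CH2:3])/[CH:6]=[CH:1]\[OH:7])c1`.

As drawn, from left to right, this step is a [1,5] sigmatropic shift of hydrogen from a methyl group, cis to the carbonyl group, to the oxygen of an enone or enal, giving a dienol.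

Which bonds to hydrogen change? H3 passes from C3 to O7: the H3-C3 bond breaks and the H3-O7 bond forms, one bond of each kind.

What happens along the chain from C3 to O7? The drawn bond orders change at all four links. C3-C2 rises to a double bond, C2-C6 drops to a single bond, C6-C1 rises to a double bond, and C1-O7 drops to a single bond.

What does each end of that chain bear in the product? C3 holds two hydrogens as a methylene end, and O7 holds the former H3 as a hydroxyl group. C2 and O7 stand cis across the C6-C1 double bond as drawn.

In this class one molecule passes through the saddle point; level, geometries and harmonic frequencies: B3LYP-D3(BJ)/def2-SVP; an ideal gas, 298.15 K, 1 atm; barriers count from the reactant at its lowest located minimum.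

A Gibbs free energy of activation adds to the electronic barrier the changes in zero-point energy, thermal enthalpy and, times minus the temperature, entropy.

The electronic barrier of this step, 26.2 kcal/mol, becomes 24.5 kcal/mol in free energy: the correction amounts to -1.7 kcal/mol.

The corrections of 225 counted steps of the class have a median of -1.6 kcal/mol; four fifths lie from -2.0 kcal/mol to -1.2 kcal/mol; the step told here lies inside that range.

With only the electronic barrier of a further step in hand: take off 1.6 kcal/mol, keep 0.4 kcal/mol as margin; at least four of five counted steps lay inside.

26.2 kcal/mol less 1.6 kcal/mol leaves 24.6 kcal/mol; computed: 24.5 kcal/mol; the gap, 0.1 kcal/mol, lies inside the margin.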